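The forecaster discussed here could see the structures, the list of bonds that change, the level, the medium and the question asked. It could see no number from the calculation. The reaction as drawn is `c1cc(/C=C/C2=C([C@@]([NH+:6]3CCCC3)([O-:8])OCC(F)(F)F)[C@@H](c3ccc(cc3)O)NC(=O)N2)ccc1O.[O:4]=[c:9]1[nH:10]cccc1>>O=C1N[C@@H](C([C@@](OCC(F)(F)F)([N:6]2CCCC2)[OH:8])=C(/C=C/c2ccc(cc2)O)N1)c1ccc(O)cc1.[n:10]1[c:9]([OH:4])cccc1`. The step is a proton relay through 2-pyridone which converts a zwitterionic tetrahedral adduct into the neutral one.

The substrate carries a formal negative charge on O8 and a formal positive charge on N6, the pyrrolidine nitrogen, which bears H6. Both atoms sit on one tetrahedral carbon, along with a trifluoroethoxy group. In the pyridone, H10 sits on the ring nitrogen N10, and O4 is the carbonyl oxygen on C9. Two bonds form, O8-H10 and H6-O4, and two break, N6-H6 and N10-H10. In the products both formal charges are gone, and the pyridone has become a hydroxypyridine with the former H6 on O4.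

From these structures the forecaster reasoned toward a barrier. It reasoned that in the gas phase the charge-separated substrate would be a poorly stabilised species with a strongly basic alkoxide. Neutralising the charges should give a large driving force. The cost of moving to the hydroxypyridine form was expected to offset that gain only in part. The forecaster pictured the relay inside a preorganised ring of contacts, and it expected that arrangement to ease the transfer. Some cost should remain, since both protons would have to move and the ring would have to wrap around the tetrahedral carbon.

For the lengths, the forecaster judged the alkoxide oxygen O8 to be the strongest base present. H10 should therefore be almost fully on O8 in the transition state, on a slightly stretched bond. The forecaster reasoned that this would leave anionic character on the pyridone and make O4 a better acceptor. The forecaster assumed that N6 would release its proton later. H6 should then be in flight between N6 and O4. Its bond to O4 was expected to be clearly longer than a finished hydroxyl bond.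

The calculation speaks to these questions in turn. A neural network potential named OrbMol v2 gave geometries and energies. Gas-phase electronic energy is meant, measured from the path's first minimum; at the start of the path the molecules lie together as one complex. On the energy of the step, the calculation arrives at a reaction energy that comes to -1.6 kcal/mol between the minima at either end, the products staying together as one complex. For its height, the computed profile has a 5.1 kcal/mol barrier. The blind forecast of 3.0 kcal/mol for the barrier lay 2.1 kcal/mol too low. The barrier is counted from one arrangement and conformer of the partners, and a lower one is not ruled out.

Now the geometry of the saddle point, beginning with the two breaking bonds. The ring nitrogen of the pyridone has N10-H10 at 1.05 Å at the path's reactant end and N10-H10 at 1.34 Å at the transition state. The pyrrolidine nitrogen has N6-H6 at 1.04 Å at the path's reactant end and N6-H6 at 1.10 Å in the transition structure. The bond orders are Wiberg values, by GFN2-xTB. The optimised structure carries N10-H10 with a bond order of 0.38 at the saddle and N6-H6 with a bond order of 0.70, beside O4-C9 with a bond order of 1.40. On the forming side it carries O8-H10 with a bond order of 0.49 and H6-O4 with a bond order of 0.19.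

The lengths of the forming bonds remain. For H10 on O8, the calculation yields an O8-H10 length of 0.99 Å in the path's last minimum and O8-H10 at 1.16 Å at the transition state. The forecast of 1.08 Å for O8-H10 lay 0.08 Å too short. The contact between H6 and O4 comes out with H6-O4 at 1.00 Å at the product end and H6-O4 at 1.50 Å in the transition state. The forecast of 1.35 Å for H6-O4 came out 0.15 Å too short. The potential imitates ωB97M-V with def2-TZVPD. The energy of the saddle point was lowered by three tenths of a kcal/mol, to agree with DFT on related steps. The electronic energies hold no zero-point energy, while a hydrogen moves in this step.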